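The tert-butyl member: `CC(C)(C)[C@@H:6]1[C:2](=O)[CH:5]=[C:4]1Cl>>CC(C)(C)/[CH:6]=[C:4](/Cl)[CH:5]=[C:2]=O`. The trimethylsilyl member: `C[Si](C)(C)[C@@H:6]1[C:2](=O)[CH:5]=[C:4]1Cl>>C[Si](C)(C)/[CH:6]=[C:4](/Cl)[CH:5]=[C:2]=O`.

The pair shown is made of two reactions of a single class: from left to right as drawn, an electrocyclic ring opening of a cyclobutenone to a vinylketene each time.

Same in both: the left-hand side is a four-membered ring of C2, C5, C4 and C6, with the carbonyl oxygen on C2, chlorine on C4, and one hydrogen plus the varied group on C6. The right-hand side is an open chain running C6, C4, C5, C2, with the ketene carbonyl at its C2 end. Bond changes, the same for both members: C2-C6 breaks, and the ring is gone with it. C4-C6, a single bond on the left, rises to a double bond. C5-C4 drops to a single bond. C2-C5 rises to a double bond, which gives C2 two double bonds on the right, one to C5 and one to oxygen.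

The one thing changed from member to member is the group on C6: tert-butyl in the tert-butyl member, trimethylsilyl in the trimethylsilyl member. On both sides it sits directly on C6, an atom whose bonds change, the end of the broken C2-C6 and of the new double bond C4-C6. The atom joining it to C6 is a carbon in the tert-butyl member and a silicon in the trimethylsilyl member, each with three methyl groups.

Reaction energies are ranked with their signs, the more negative being the lower, and not ranked at 1.0 kcal/mol or less apart; for both members the reaction energy is taken between the reactant and the product, each at its lowest located minimum, right-hand side less left-hand side; the same structures, those optimised in the gas phase, are used in both media; the reaction energies compared are electronic ones, from the single level B3LYP-D3(BJ)/def2-SVP.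

The tert-butyl member has a reaction energy of 1.5 kcal/mol in the gas phase, the trimethylsilyl member one of -2.5 kcal/mol; the trimethylsilyl member's reaction energy is the lower of the two, by 4.0 kcal/mol.

In a conductor-like polarizable continuum model of acetonitrile the reaction energy of the tert-butyl member is 2.6 kcal/mol and that of the trimethylsilyl member -1.5 kcal/mol; the trimethylsilyl member's reaction energy is the lower of the two, by 4.1 kcal/mol.

On paper, the trimethylsilyl member's reaction forwards and the tert-butyl member's backwards add up to an exchange, whose energy is the trimethylsilyl member's reaction energy less the tert-butyl member's.

On going from the gas phase to the conductor-like model of acetonitrile the reaction energy of the tert-butyl member shifts by +1.1 kcal/mol, the one of the trimethylsilyl member by +1.0 kcal/mol; with its sign, the difference is -4.0 kcal/mol before and -4.1 kcal/mol after the change, 0.1 kcal/mol apart.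

The count for this class covers 275 pairs built from 256 reactions: signs aside, the median is 1.8 kcal/mol for a reaction energy's shift and 0.5 kcal/mol for a difference's change, and 1.0 kcal/mol bounds the change in eight pairs out of ten; of 198 pairs with a lower member in the gas phase, that member is still the lower in the conductor-like model of acetonitrile in 184, the other one in none, and the call is too close in 14; this pair is part of that count.

In the case of one more pair from this class, the difference in the conductor-like model of acetonitrile can be put equal to the one in the gas phase, a rule that is off by 1.0 kcal/mol or less eight times out of ten; in 184 of the 198 ranked pairs the lower member stays the same; single reaction energies are shifted at least twice as much, 1.8 kcal/mol against 0.5 kcal/mol in the median; the 1.0 kcal/mol reflects how the differences scatter, not how accurate the continuum model is.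

Held against that rule, this pair's difference changes by 0.1 kcal/mol, within the rule's 1.0 kcal/mol; in the gas phase as in the conductor-like model of acetonitrile, the lower reaction energy belongs to the trimethylsilyl member.

How often such an estimate holds was counted on some computed cases of the class; for further cases it may hold less often.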